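A: The forecaster saw the drawn structures and the bonds that change. No number from the calculation reached it.

B: What does the drawing hold?

A: This step: `O=[c:9]1[o:8][c:1](-c2ccc(Cl)s2)[n:5][s:2]1>>O=[C:9]=[O:8].Clc1ccc([C:1]#[N+:5][S-:2])s1`.

As drawn, from left to right, this step is a loss of carbon dioxide from a 1,3,4-oxathiazol-2-one to a nitrile sulfide.

A: The ring has five atoms, running C9, O8, C1, N5 and S2. C9 carries a doubly bonded oxygen outside the ring, and C1 carries a chlorothiophene ring. C1-O8 and S2-C9 break, and no new bond forms. C9 leaves with its two oxygens as carbon dioxide.

B: And the height of the climb, judged from the structures alone?

A: The forecaster reasoned that this ring would need considerable heating to fragment. It thought the thiophene ring on C1 could conjugate with the developing nitrile carbon. It expected that to lower the barrier slightly.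

B: Which of the two breaking bonds should stretch further?

A: The forecaster reasoned that S2-C9 was long and weak to begin with. It thought soft, polarizable sulfur would let that bond stretch further. It thought ester-like conjugation would restrain the shorter, stronger C1-O8, which should stretch less.

B: And the overall look of the transition state?

A: The forecaster judged that both bonds would be broken to an intermediate degree. It expected the product fragments to be still bent. The forecaster pictured a transition state midway along the path.

B: Now the calculation. How high does the climb go?

A: For the energies, energies are given in electronic energy at ωB97M-V/def2-TZVP//B3LYP-D3(BJ)/def2-SVP in the gas phase, unless something else is named, and a barrier is counted from the reactant at its lowest located minimum. The overall step comes to a 22.6 kcal/mol reaction energy in electronic energy between the separate, relaxed molecules of the two sides at ωB97M-V/def2-TZVP//B3LYP-D3(BJ)/def2-SVP in the gas phase. For the crossing, the calculation gives a barrier of 42.9 kcal/mol in electronic energy above the reactant at its lowest located minimum at ωB97M-V/def2-TZVP//B3LYP-D3(BJ)/def2-SVP in the gas phase. The blind forecast of 33.0 kcal/mol for the barrier in electronic energy above the reactant at its lowest located minimum at ωB97M-V/def2-TZVP//B3LYP-D3(BJ)/def2-SVP in the gas phase came out 9.9 kcal/mol too low.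

B: Take the carbon-oxygen bond next.

A: The path opens with a C1-O8 distance of 1.37 Å at the reactant end of the path and goes on to a C1-O8 distance of 2.04 Å at the transition state. The forecast of 1.85 Å for C1-O8 came out 0.19 Å too short.

B: And the carbon-sulfur bond?

A: Here the path opens with an S2-C9 distance of 1.79 Å at the reactant end of the path and goes on to an S2-C9 distance of 2.21 Å at the transition state. The forecast of 2.35 Å for S2-C9 came out 0.14 Å too long, which counts as a hit. But the guess that S2-C9 would stretch further than C1-O8 does not hold.

B: What do the electrons say at the saddle point?

A: The bond orders are of Wiberg's kind, in the IAO basis and the charges are IAO charges, at B3LYP-D3(BJ)/def2-SVP. The bond order of C1-O8 at the transition state, 0.27, is smaller than that of S2-C9, 0.52. Beside them stand a bond order of 2.19 for C1-N5 at the transition state and a bond order of 1.55 for C9-O8.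

B: Where does the charge go on the atoms of the carbon-sulfur bond?

A: The path takes S2 from a charge of 0.35 e on S2 at the reactant end of the path to a charge of 0.11 e on S2 at the transition state. It takes C9 from a charge of 0.37 e on C9 at the reactant end of the path to a charge of 0.52 e on C9 at the transition state.

B: And the motion across the saddle?

A: The optimised structure has a single imaginary frequency of 430i cm-1. Of the stretching of the two breaking bonds in the imaginary mode, C1-O8 makes up 59%. The path runs in one stage.

B: How far along is each bond, then?

A: At the transition state, C1-O8 is further along than S2-C9. C1-O8 stands at 74% of its change in bond order at the transition state, and S2-C9 stands at 50% of its change in bond order. On average the two breaking bonds stand at 62% of their change in bond order. On its place along the path, the blind forecast that the transition state would be central does not hold: this is a late transition state.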